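Student: In this step, which groups sit at the reacting atoms, which bonds change, and what separates the two sides once numbers are put on them?

Tutor: Read the groups off the drawing: `C[CH:8]=[N+:1]=[N-:7].CC[C:2]#[C:9]C(=O)OC>>CC[C:2]1=[C:9](C(=O)OC)[N:7]=[N:1][C@H:8]1C`. As drawn, from left to right, this step is a 1,3-dipolar cycloaddition of a diazo compound to an alkyne. In the diazo compound `C[CH:8]=[N+:1]=[N-:7]`, C8 carries a methyl group and one hydrogen, and it is the carbon end of the chain C8, N1, N7, drawn with a formal positive charge on N1 and a formal negative charge on N7. In the alkyne `CC[C:2]#[C:9]C(=O)OC`, C2 and C9 share the triple bond; an ethyl group stands on C2, and the methyl ester group stands on C9. The right side holds one molecule, `CC[C:2]1=[C:9](C(=O)OC)[N:7]=[N:1][C@H:8]1C`, with a ring of five atoms. Two bonds form: C8-C2 joins the methyl-bearing carbon to the ethyl-bearing carbon, and N7-C9 joins the terminal nitrogen to the ester-bearing carbon. The triple bond C2-C9 drops to a double bond, and C8-N1 drops to a single bond. No pair of bonded atoms comes apart. Both formal charges are gone from the drawing of the product, where N1 and N7 are neutral atoms. C8 is drawn there as a stereocentre.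

The level is B3LYP-D3(BJ)/def2-SVP in the gas phase, for geometries and harmonic frequencies too; throughout this class two molecules become one; the two reaction energies told here are taken between the separate, relaxed molecules of the two sides, as the product side's energy less the reactant side's; 298.15 K, every species an ideal gas at 1 atm. This step's reaction energy is -58.3 kcal/mol in electronic energy and -38.0 kcal/mol in free energy: a correction of +20.3 kcal/mol. +17.0 kcal/mol is the entropy term by itself: two freely moving molecules have become one, which trades translation and rotation for vibration; the rest of the correction, +3.3 kcal/mol, is zero-point energy and thermal enthalpy. Over 22,021 computed steps of every class in which two molecules become one (up to 28 non-hydrogen atoms), the corrections centre on a median of +18.1 kcal/mol, with four in five between +16.1 kcal/mol and +19.7 kcal/mol; a step of an unknown class can go by this: add 18.1 kcal/mol to its electronic reaction energy, give or take 2.0 kcal/mol. That count is mostly of cycloadditions, though, and a whole class of any kind can lie outside its margin, often at about 15 kcal/mol. Within the class, over 479 counted steps, the correction has its median at +17.6 kcal/mol; +15.8 kcal/mol to +19.3 kcal/mol holds four of five; this step lies over that range. With the class known, add 17.6 kcal/mol to a further step's electronic reaction energy to get the one in free energy, with a margin of 1.8 kcal/mol, as far as that range reaches from the median; what the margin covers is the correction's spread, not the error of a reaction energy. On this step the coarser rule gives -40.2 kcal/mol against -38.0 kcal/mol computed: 2.2 kcal/mol apart, outside the coarser rule's margin of 2.0 kcal/mol. The class's rule on this step: -58.3 kcal/mol plus 17.6 kcal/mol gives -40.7 kcal/mol, 2.7 kcal/mol from the computed -38.0 kcal/mol, outside the class's margin of 1.8 kcal/mol; here the coarser rule comes nearer.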